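A: Read the groups in `COC(=O)[C:8]1=[C:3](c2c(F)c(F)c(F)c(F)c2F)[C@H:5]2O[C@@H:2]1[CH:6]=[CH:9]2>>COC(=O)[C:8]#[C:3]c1c(F)c(F)c(F)c(F)c1F.o1[cH:5][cH:9][cH:6][cH:2]1`: C8 carries the ester group, C3 carries the pentafluorophenyl ring, and those two carbons share a double bond. C2 and C5 are bridgeheads joined through the oxygen, and C6 and C9 hold the other double bond.

B: Which bonds must go?

A: C5-C3 and C2-C8 break.

B: And what happens to the remaining skeleton?

A: C5-C9 and C6-C2 each rise to a double bond, while C9-C6 drops to a single bond, so the five-membered ring becomes furan. C8 and C3 stay bonded and end up in the alkyne.

B: Name the step.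

A: The step drawn here, read from left to right, is a retro-Diels-Alder loss of an alkyne from a 7-oxanorbornadiene to a furan.

B: What would one expect from the structures alone?

A: The forecaster expected a comparatively easy fragmentation of a tight bicycle. It reasoned that the regained furan ring should give a strong pull. The forecaster thought that the ester group and the pentafluorophenyl ring should stabilise the alkyne and weaken the C8-C3 double bond.

B: And the energy balance of the whole step?

A: The forecaster judged that two sigma bonds lost should nearly balance one pi bond gained and the regained furan ring; it expected the fragmentation to be mildly uphill.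

B: Then let us have the energies. What is the convention?

A: The level is ωB97M-V/def2-TZVP//B3LYP-D3(BJ)/def2-SVP in the gas phase and the energies are given in electronic energy, unless something else is named; a barrier is counted from the reactant at its lowest located minimum.

B: How high is the climb?

A: The calculation gives a barrier of 42.4 kcal/mol in electronic energy above the reactant at its lowest located minimum at ωB97M-V/def2-TZVP//B3LYP-D3(BJ)/def2-SVP in the gas phase. The blind forecast of 28.0 kcal/mol for the barrier in electronic energy above the reactant at its lowest located minimum at ωB97M-V/def2-TZVP//B3LYP-D3(BJ)/def2-SVP in the gas phase came out 14.4 kcal/mol too low.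

B: What do other levels give for the same saddle point?

A: On the geometries optimised at B3LYP-D3(BJ)/def2-SVP, the saddle point's and those of the minima on both sides, the barrier in electronic energy above the reactant at its lowest located minimum in the gas phase comes to 35.4 kcal/mol at B3LYP-D3(BJ)/def2-SVP, 39.8 kcal/mol at PBE0-D3(BJ)/def2-TZVP, 42.6 kcal/mol at ωB97X-D/6-311+G(d,p), 43.3 kcal/mol at ωB97X-D/def2-SVP and 42.4 kcal/mol at ωB97M-V/def2-TZVP.

B: Measure each of them against the level of the geometries.

A: Take them in turn. In electronic energy in the gas phase, the change from B3LYP-D3(BJ)/def2-SVP to PBE0-D3(BJ)/def2-TZVP//B3LYP-D3(BJ)/def2-SVP raises the barrier, counted from the reactant at its lowest located minimum, by 4.5 kcal/mol. Next, in electronic energy in the gas phase, the change from B3LYP-D3(BJ)/def2-SVP to ωB97X-D/6-311+G(d,p)//B3LYP-D3(BJ)/def2-SVP raises the barrier, counted from the reactant at its lowest located minimum, by 7.2 kcal/mol. Then, in electronic energy in the gas phase, the change from B3LYP-D3(BJ)/def2-SVP to ωB97X-D/def2-SVP//B3LYP-D3(BJ)/def2-SVP raises the barrier, counted from the reactant at its lowest located minimum, by 8.0 kcal/mol.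

B: Where does the step lead?

A: The path ends with a reaction energy in electronic energy between the minima at the two ends of the path at ωB97M-V/def2-TZVP//B3LYP-D3(BJ)/def2-SVP in the gas phase that comes to 15.9 kcal/mol. The step shows a reaction energy in electronic energy between the minima at the two ends of the path at B3LYP-D3(BJ)/def2-SVP in the gas phase that comes to 11.6 kcal/mol. The calculation also holds a reaction energy in electronic energy between the separate, relaxed molecules of the two sides at ωB97M-V/def2-TZVP//B3LYP-D3(BJ)/def2-SVP in the gas phase that comes to 22.0 kcal/mol. The blind forecast of 7.0 kcal/mol for the reaction energy in electronic energy between the separate, relaxed molecules of the two sides at ωB97M-V/def2-TZVP//B3LYP-D3(BJ)/def2-SVP in the gas phase came out 15.0 kcal/mol too low.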